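What could the forecaster see, and what not? It had the two reactants, `N=[C:3]=[CH2:2]` and `C=[C:4](C)[C:8](C)=O`, the product `[H]/N=[C:3](\[CH2:2][C:8](C)=O)[C:4](=C)C`, and the list of bonds that change. It had no geometry of the saddle point, no bond order and no energy.

What do the drawn structures say by themselves? In the enone partner, C4 carries a methyl group and a methylene group, and it is bonded to the carbonyl carbon C8. In the other partner, C3 sits between the nitrogen and the methylene carbon C2. In the product C3 is bonded to C4, and C2 is bonded to C8. Two bonds form and one breaks: C8-C2 forms, C4-C3 forms, C8-C4 breaks. The double bond C2-C3 drops to a single bond. The four reacting atoms C2, C3, C4 and C8 make up a ring of four atoms at the transition state.

How high did the forecaster think the barrier would be? The forecaster reasoned that a rearrangement through so small a ring of reacting atoms would lack the ease of a wider arrangement. It expected a high barrier for that reason, and it expected this even with an overall gain from trading the cumulated unit for a conjugated imine and a ketone.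

What lengths did it have in mind? The forecaster thought that C3 and C4 were electronically poorly matched. It also reasoned that the methyl group on C4 would get in the way of the new bond. C4-C3 should therefore be long at the transition state, in the forecaster's view. The forecaster pictured the acetyl group as a good migrating group toward C2, and it expected C8-C4 to be clearly stretched as C8 detaches.

And the look of the transition state as a whole? The forecaster judged that it would be central, like neither the reactants nor the product.

The saddle point and the energies are the RGD1 data set's: electronic energies at B3LYP-D3/TZVP in the gas phase, each side as the set optimised it, each molecule on its own. The set assigned the saddle point to this reaction with a trained classifier and reports no path followed from it at a DFT level. Bond orders (Wiberg, IAO basis) and IAO charges are ours, at B3LYP-D3(BJ)/def2-SVP on the set's geometries.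

How long are the changing bonds at the saddle point? The optimised structure has C4-C3 measuring 2.09 Å at the transition state. On this forming bond, the forecast of 2.15 Å for C4-C3 was 0.06 Å too long, which counts as a hit. The bond that breaks appears as C8-C4 measuring 1.78 Å. The forecast of 1.95 Å for C8-C4 was 0.17 Å too long. The remaining new bond is C8-C2 measuring 1.66 Å.

How far has each bond come in bond order? The analysis finds C8-C2 with a bond order of 0.76 and C4-C3 with a bond order of 0.30. Beside them stand C8-C4 with a bond order of 0.65 and C2-C3 with a bond order of 1.13. As shares of the whole change: C8-C2 stands at 79% of its change in bond order, and C4-C3 stands at 29% of its change in bond order. For the breaking bond, C8-C4 stands at 36% of its change in bond order. Set against each other, at the transition state, C4-C3 is less advanced than C8-C2, and at the transition state, C8-C4 is less advanced than C8-C2. The spread among the bonds is expressed by a synchronicity of 0.68 at the transition state.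

Where does that place the transition state between the two sides? On average the three forming and breaking bonds stand at 48% of their change in bond order at the transition state. As to its position, the blind forecast that the transition state would be central holds: the transition state is central.

What are the energies? For the product side the calculation gives a reaction energy of -27.4 kcal/mol. The way back has a reverse barrier above the product that comes to 88.0 kcal/mol. In the forward direction there is a barrier above the separate reactants that comes to 60.6 kcal/mol. Concerning that height, the blind forecast of 36.0 kcal/mol for the barrier was 24.6 kcal/mol too low.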